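Which bonds change in the step `C[N:2]1[C:7](=O)[CH2:4][C@@H:6]1c1ccncc1>>C[N:2]=[C:7]=O.c1cc([CH:6]=[CH2:4])ccn1`, and how high is its barrier?

On the ring nitrogen N2 sits a methyl group, and N2 is also bonded to the carbonyl carbon C7 and to C6. C6 bears one hydrogen and a pyridine ring, joined through the ring carbon opposite the pyridine nitrogen, and C6 is the one stereocentre of the molecule. C4 is a methylene group with two hydrogens and no other substituent, and it stands between C6 and C7. C7 bears the carbonyl oxygen and no hydrogen.

The step drawn here, read from left to right, is a [2+2] cycloreversion of a beta-lactam to an alkene and an isocyanate.

The reactant `C[N:2]1[C:7](=O)[CH2:4][C@@H:6]1c1ccncc1` has one four-membered ring, made of N2, C7, C4 and C6, and the pyridine ring stands outside it as a substituent on C6. Its four ring bonds form two opposite pairs. In one pair, C4-C7 breaks and C6-N2 breaks. These two bonds share no atom, and they are the two links between the unit of N2 and C7 and the unit of C4 and C6. In the other pair, C4-C6 rises to a double bond and N2-C7 rises to a double bond. The bonds of the pyridine ring and the bond from N2 to its methyl group stand outside these changes.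

One product is methyl isocyanate, `C[N:2]=[C:7]=O`, in which C7 has double bonds to N2 and to its oxygen, and N2 keeps its methyl group. The other is `[CH2:4]=[CH:6]c1ccncc1`, in which C6, with its hydrogen and its pyridine ring, has a double bond to C4, now a terminal methylene end.

Both barriers count from the reactant at its lowest located minimum, at B3LYP-D3(BJ)/def2-SVP, with geometries and harmonic frequencies of that level, as an ideal gas at 298.15 K and 1 atm; in this class one molecule passes through the saddle point.

Added here are the changes in zero-point energy and thermal enthalpy and the entropy term, which is minus the temperature times the change in entropy.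

In electronic energy 51.1 kcal/mol, in free energy 48.7 kcal/mol: this reaction's correction comes to -2.4 kcal/mol.

Over 43 counted reactions of the class: a median of -3.8 kcal/mol, -4.8 kcal/mol to -2.3 kcal/mol for four in five; here it lies inside that range.

For a further reaction of the class: its electronic barrier less 3.8 kcal/mol, margin 1.5 kcal/mol: enough in at least four of five counted reactions.

51.1 kcal/mol less 3.8 kcal/mol leaves 47.3 kcal/mol; computed: 48.7 kcal/mol; the gap, 1.4 kcal/mol, lies inside the margin.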